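`COC(=O)[C:8]1=[C:7](c2ccc(C#N)cc2)[C@H:6]2O[C@@H:4]1[CH:3]=[CH:2]2`

Start with what sits on the reacting atoms. C8 carries the ester group and C7 carries the cyanophenyl ring, and a double bond joins the two. C4 and C6 each bear one hydrogen, and the ring oxygen bridges them. Next to them, C2 and C3 share the second ring double bond. You can see the whole step as drawn here: `COC(=O)[C:8]1=[C:7](c2ccc(C#N)cc2)[C@H:6]2O[C@@H:4]1[CH:3]=[CH:2]2>>COC(=O)[C:8]#[C:7]c1ccc(C#N)cc1.o1[cH:6][cH:2][cH:3][cH:4]1`. As drawn, from left to right, this step is a retro-Diels-Alder loss of an alkyne from a 7-oxanorbornadiene to a furan.

Now read the bonds off the two sides. C6-C7 and C4-C8 break, so two bonds are lost. C8-C7 rises to a triple bond, C6-C2 and C3-C4 gain double-bond character, and C2-C3 drops to a single bond.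

What would you expect from the structures alone? The forecaster reasoned that the ester group on C8 should delocalize charge as C4-C8 weakens. It thought the cyanophenyl ring on C7 a weaker acceptor. The oxygen bridge was thought to help positive character on C4. The forecaster expected C4-C8 to lengthen first and C6-C7 to follow, on a path of one stage with a single transition state. The forecaster thought gentle heating should be enough here, and it guessed a barrier to match. The forecaster pictured both bonds in play at the transition state, and it expected that point to be central.

Now walk along the path from the reactant end. Barriers are counted from the minimum at the reactant end of the path; unless something else is named they are given in electronic energy, in the gas phase, at B3LYP-D3(BJ)/def2-SVP. Bond orders are Wiberg bond orders in the IAO basis. Put your eye on C6-C7 and C4-C8: at 25% of the stretch of the path in which the bonds change the electronic energy at B3LYP-D3(BJ)/def2-SVP in the gas phase is 27.9 kcal/mol above the minimum at the reactant end of the path, with C6-C7 at 2.14 Å (bond order 0.54), C4-C8 at 1.63 Å (0.83).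

Where does the transition state lie? The transition state comes at 52% of the stretch of the path in which the bonds change. The blind forecast that the transition state would be central does not hold: judged by how far the bond changes have come, the transition state is late.

How high is that point? The climb comes out as a barrier of 33.5 kcal/mol in electronic energy above the minimum at the reactant end of the path at B3LYP-D3(BJ)/def2-SVP in the gas phase. Beside it stands a barrier of 41.1 kcal/mol in electronic energy above the minimum at the reactant end of the path at ωB97M-V/def2-TZVP//B3LYP-D3(BJ)/def2-SVP in the gas phase. The blind forecast of 29.0 kcal/mol for the barrier in electronic energy above the minimum at the reactant end of the path at B3LYP-D3(BJ)/def2-SVP in the gas phase lies 4.5 kcal/mol under the calculated value.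

Do C6-C7 and C4-C8 change together or one after the other? C6-C7 reaches half of its change at 30% of the stretch of the path in which the bonds change, while C4-C8 reaches half of its change at 55% of that stretch. The sequence: the blind forecast that C4-C8 would change before C6-C7 along the path does not hold: along the path C4-C8 lags behind C6-C7.

And the shape of the path? The forecast that the path would run in one stage holds: along the path the bonds change in one stage.

Now read C6-C7 and C4-C8 once more: at 99% of the stretch of the path in which the bonds change the electronic energy at B3LYP-D3(BJ)/def2-SVP in the gas phase is 22.6 kcal/mol above the minimum at the reactant end of the path, with C6-C7 at 2.92 Å (bond order 0.03), C4-C8 at 2.58 Å (0.06). At 99% of that stretch the path is not yet at its end: the energy there lies 13.2 kcal/mol above the minimum at the product end of the path. The calculation gives a reaction energy in electronic energy between the minima at the two ends of the path at B3LYP-D3(BJ)/def2-SVP in the gas phase that comes to 9.4 kcal/mol.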